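Let us begin at the reactant end of the path, where you have two small molecules in front of you and every bond is as drawn. On one side you see `Cl[C:4]#[CH:5]`: C4 carries the chlorine, C5 carries a hydrogen of its own, and a triple bond joins the two. On the other side you see `C[S:9][OH:8]`: S9 carries a methyl group and is bonded to O8, and O8 carries H8. Now write the whole step down: `Cl[C:4]#[CH:5].C[S:9][OH:8]>>C[S@@:9]([C:4](Cl)=[CH2:5])=[O:8]`. The step drawn here, read from left to right, is a syn addition of a sulfenic acid to an alkyne over five centres, giving the vinyl sulfoxide.

Compare the two sides atom by atom. H8 stands on O8 on the left and on C5 on the right, so O8-H8 breaks and C5-H8 forms. S9 has no bond to C4 on the left and has one on the right, so C4-S9 forms. That makes two bonds that form and one that breaks. C5-C4 is drawn triple on the left and double on the right, and S9-O8 is drawn single on the left and double on the right. On the right, C4 carries the chlorine and S9, C5 has become a methylene end, and O8 stays on S9 without its hydrogen.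

You need two conventions for the numbers. Unless something else is named, barriers are counted from the complex of the two partners and given in electronic energy, in the gas phase, at B3LYP-D3(BJ)/def2-SVP. Throughout, by bond order is meant the Wiberg bond order in the IAO basis.

Put your eye on the three bonds C5-H8, C4-S9 and O8-H8. 4% of the way along the stretch of the path in which the bonds change, the electronic energy at B3LYP-D3(BJ)/def2-SVP in the gas phase lies 4.9 kcal/mol above the complex of the two partners; C5-H8 measures 1.93 Å (bond order 0.06), C4-S9 measures 2.79 Å (0.07), O8-H8 measures 0.98 Å (0.80).

How high is the pass you have to cross? The calculation gives a barrier that comes to 10.6 kcal/mol above the complex of the two partners, in electronic energy at B3LYP-D3(BJ)/def2-SVP in the gas phase. Right beside it stands a barrier that comes to 14.3 kcal/mol above the complex of the two partners, in electronic energy at ωB97M-V/def2-TZVP//B3LYP-D3(BJ)/def2-SVP in the gas phase.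

Where on the path does that summit lie? The transition state is reached at 48% of the stretch of the path in which the bonds change. And how far have the bonds come there? Judged by how far the bond changes have come at the transition state, 31% on average (under 40% early, over 60% late), the transition state is early; the per cent of the stretch says where it lies on the way, which is another measure.

Go back to the same three bonds, C5-H8, C4-S9 and O8-H8, at the summit. 48% of the way along the stretch of the path in which the bonds change, the electronic energy at B3LYP-D3(BJ)/def2-SVP in the gas phase lies 10.6 kcal/mol above the complex of the two partners; C5-H8 measures 1.61 Å (bond order 0.24), C4-S9 measures 2.37 Å (0.36), O8-H8 measures 1.07 Å (0.63). The path goes on beyond the point at 48% of that stretch: the energy there is still 38.0 kcal/mol above the minimum at the product end of the path. The calculation then gives a reaction energy that comes to -27.4 kcal/mol between the minima at the two ends of the path, in electronic energy at B3LYP-D3(BJ)/def2-SVP in the gas phase.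

Do O8-H8 and C5-H8 change together or one after the other? Along the path O8-H8 and C5-H8 change together. And where does each of the three bonds reach half of its change? O8-H8 reaches half of its change at 58% of the stretch of the path in which the bonds change; C5-H8 reaches half of its change at 58% of that stretch; C4-S9 reaches half of its change at 53% of that stretch. Along the path the bonds change in one stage.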